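State which bonds change, in what sequence and over what barrier, in this reaction: `C[Si](C)(C)[C:2](=[O:7])[CH:5]=[C:1]=[O:3].CO[C:10]#[CH:6]>>CO[c:10]1[o:7][c:2]([Si](C)(C)C)[cH:5][c:1](=[O:3])[cH:6]1`.

In the first partner, C2 carries the trimethylsilyl group and the carbonyl oxygen O7, and it is joined through C5 to the ketene carbon C1, which bears O3. In the second partner, C10 carries the methoxy group and the terminal carbon C6 carries a hydrogen. Two bonds form, O7-C10 and C1-C6. As drawn, O7-C2 drops to a single bond, C5-C1 drops to a single bond, C6-C10 drops from a triple to a double bond, and C2-C5 rises to a double bond. The product has a six-membered ring.

As drawn, from left to right, this step is a [4+2] cycloaddition of an alpha-oxoketene with an alkyne to a 4H-pyran-4-one.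

From the structures, the forecaster reasoned that C1 would be the most electrophilic site of the ketene partner. It reasoned that the methoxy group would make C6 nucleophilic and let C10 carry positive charge. C1-C6 should therefore lead, and O7 should close on C10 only afterward. The forecaster reasoned that both partners would be very reactive, and it inferred the height of the barrier from that. It reasoned that a strongly downhill step should have an early transition state. The forecaster expected the path to run in two stages through a single transition state: first the carbon-carbon bond, then ring closure at oxygen.

Now to the calculation. Unless something else is named, an energy here is an electronic energy at B3LYP-D3(BJ)/def2-SVP in the gas phase, and a barrier is counted from the complex of the two partners. The charges are IAO charges and the bond orders are of Wiberg's kind, in the IAO basis.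

Where does the transition state lie? The transition state comes at 18% of the stretch of the path in which the bonds change. The blind forecast that the transition state would be early holds: the two forming bonds have made 15% of their change in bond order at the transition state, on average: by that measure (under 40% early, over 60% late) it is early; where it lies on the way, in per cent of the stretch, is another measure.

How high does it stand? The calculation gives a 17.2 kcal/mol barrier in electronic energy above the complex of the two partners at ωB97M-V/def2-TZVP//B3LYP-D3(BJ)/def2-SVP in the gas phase. The path itself has a 12.3 kcal/mol barrier in electronic energy above the complex of the two partners at B3LYP-D3(BJ)/def2-SVP in the gas phase. The blind forecast of 13.0 kcal/mol for the barrier in electronic energy above the complex of the two partners at B3LYP-D3(BJ)/def2-SVP in the gas phase was 0.7 kcal/mol too high, which counts as a hit.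

Look now at C1 and C6, and at O7 and C10: 25% into the stretch of the path in which the bonds change, the electronic energy at B3LYP-D3(BJ)/def2-SVP in the gas phase stands at 11.9 kcal/mol above the complex of the two partners; O7-C10 is 2.60 Å long (bond order 0.04), C1-C6 is 1.98 Å long (0.42).

Do C1-C6 and O7-C10 change together or one after the other? The blind forecast that C1-C6 would change before O7-C10 along the path holds: along the path O7-C10 lags behind C1-C6. C1-C6 is half changed at 32% of the stretch of the path in which the bonds change, and O7-C10 is half changed at 70% of that stretch.

The blind forecast that the path would run in two stages does not hold: the path has a single stage.

Now O7-C10 and C1-C6 once more: 99% into the stretch of the path in which the bonds change, the electronic energy at B3LYP-D3(BJ)/def2-SVP in the gas phase stands at 50.8 kcal/mol below the complex of the two partners; O7-C10 is 1.46 Å long (bond order 0.98), C1-C6 is 1.47 Å long (1.07).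

At 99% of that stretch the path is not yet at its end: the energy there lies 19.0 kcal/mol above the minimum at the product end of the path. The whole path has a reaction energy in electronic energy between the minima at the two ends of the path at B3LYP-D3(BJ)/def2-SVP in the gas phase that comes to -69.8 kcal/mol.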